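`c1ccc(C/[N:5]=[CH:6]/[CH:8]=[CH:2]\[O:7][SiH3:9])cc1`

N5-Si9 has to form and O7-Si9 has to break in `c1ccc(C/[N:5]=[CH:6]/[CH:8]=[CH:2]\[O:7][SiH3:9])cc1>>c1ccc(C[N:5]([SiH3:9])/[CH:6]=[CH:8]\[CH:2]=[O:7])cc1`. Along the chain between the two heteroatoms, C2-O7 rises to a double bond, C6-C8 rises to a double bond, N5-C6 drops to a single bond and C8-C2 drops to a single bond. As drawn, from left to right, this step is a 1,5-shift of a silyl group from oxygen to nitrogen.

What does "the barrier" of this step refer to? How high is the saddle point, and counted in what? Does the figure move with the kind of energy, with the method, with the medium? And where does the step end?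

Any answer needs its terms stated. Unless something else is named, an energy here is an electronic energy at ωB97M-V/def2-TZVP on geometries from B3LYP-D3(BJ)/def2-SVP in the gas phase, and a barrier is counted from the reactant at its lowest located minimum. On those terms the step faces a barrier in electronic energy above the reactant at its lowest located minimum at ωB97M-V/def2-TZVP//B3LYP-D3(BJ)/def2-SVP in the gas phase that comes to 2.4 kcal/mol.

Is a bare electronic figure enough? Each kind of energy has to be checked in turn. With zero-point energy included, the step has a barrier in electronic energy with zero-point energy above the reactant at its lowest located minimum at ωB97M-V/def2-TZVP//B3LYP-D3(BJ)/def2-SVP in the gas phase that comes to 2.5 kcal/mol. The enthalpy scale brings a barrier in enthalpy above the reactant at its lowest located minimum at ωB97M-V/def2-TZVP//B3LYP-D3(BJ)/def2-SVP in the gas phase that comes to 1.9 kcal/mol. Free energy enters as a barrier in free energy (harmonic, 1 atm) above the reactant at its lowest located minimum at ωB97M-V/def2-TZVP//B3LYP-D3(BJ)/def2-SVP in the gas phase that comes to 3.6 kcal/mol. What does the standard state do to that? The calculation has a barrier in free energy (harmonic, 1 M) above the reactant at its lowest located minimum at ωB97M-V/def2-TZVP//B3LYP-D3(BJ)/def2-SVP in the gas phase that comes to 3.6 kcal/mol.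

The soft vibrations need a second look. The treatment of low modes after Grimme places each vibration's entropy between that of a harmonic oscillator and that of a free rotor, the softer the vibration, the closer to the rotor, while zero-point energy and enthalpy stay harmonic. This treatment yields a barrier in free energy (low modes after Grimme, 1 atm) above the reactant at its lowest located minimum at ωB97M-V/def2-TZVP//B3LYP-D3(BJ)/def2-SVP in the gas phase that comes to 3.2 kcal/mol. The other standard state yields a barrier in free energy (low modes after Grimme, 1 M) above the reactant at its lowest located minimum at ωB97M-V/def2-TZVP//B3LYP-D3(BJ)/def2-SVP in the gas phase that comes to 3.2 kcal/mol.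

Next, the method: what do other levels make of the same structures? The barrier in electronic energy above the reactant at its lowest located minimum in the gas phase, always with the saddle point and the minima on both sides as optimised at B3LYP-D3(BJ)/def2-SVP, comes to 2.1 kcal/mol at B3LYP-D3(BJ)/def2-SVP, 2.9 kcal/mol at B3LYP/6-31G(d), 2.9 kcal/mol at M06-2X/def2-TZVP and 2.4 kcal/mol at ωB97M-V/def2-TZVP. Each shift has to be set against the geometry's own level. In electronic energy in the gas phase, the change from B3LYP-D3(BJ)/def2-SVP to B3LYP/6-31G(d)//B3LYP-D3(BJ)/def2-SVP moves the barrier, counted from the reactant at its lowest located minimum, by 0.8 kcal/mol, which counts as about the same. Likewise, in electronic energy in the gas phase, the change from B3LYP-D3(BJ)/def2-SVP to M06-2X/def2-TZVP//B3LYP-D3(BJ)/def2-SVP moves the barrier, counted from the reactant at its lowest located minimum, by 0.8 kcal/mol, which counts as about the same.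

The last test is a continuum around the molecule, with two models for each of two solvents. Going from the gas phase to a conductor-like polarizable continuum model of acetonitrile at B3LYP-D3(BJ)/def2-SVP, in electronic energy, lowers the barrier, counted from the reactant at its lowest located minimum, by 1.3 kcal/mol. With the other model, going from the gas phase to the SMD (solvation model based on density) continuum model of acetonitrile at B3LYP-D3(BJ)/def2-SVP, in electronic energy, lowers the barrier, counted from the reactant at its lowest located minimum, by 1.4 kcal/mol. Going from the gas phase to a conductor-like polarizable continuum model of toluene at B3LYP-D3(BJ)/def2-SVP, in electronic energy, moves the barrier, counted from the reactant at its lowest located minimum, by 0.7 kcal/mol, which counts as about the same. Similarly, going from the gas phase to the SMD (solvation model based on density) continuum model of toluene at B3LYP-D3(BJ)/def2-SVP, in electronic energy, moves the barrier, counted from the reactant at its lowest located minimum, by 0.7 kcal/mol, which counts as about the same.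

Where, then, does the step lead? The path has a reaction energy in electronic energy between the minima at the two ends of the path at B3LYP-D3(BJ)/def2-SVP in the gas phase that comes to -2.1 kcal/mol. It also has a reaction energy in electronic energy between the minima at the two ends of the path at ωB97M-V/def2-TZVP//B3LYP-D3(BJ)/def2-SVP in the gas phase that comes to -1.0 kcal/mol.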